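Bonds to make and bonds to change, labels as drawn: `O=[C:9]=[CH:1]c1cccs1.Fc1cc(F)cc([CH:5]=[O:3])c1>>O=[C:9]1[C@H:1](c2cccs2)[C@H:5](c2cc(F)cc(F)c2)[O:3]1`. The step drawn here, read from left to right, is a [2+2] cycloaddition of a ketene with a carbonyl compound to a beta-lactone.

Two bonds form: C1-C5 and C9-O3. Two others are double in the reactants: C1-C9 drops to a single bond, and C5-O3 drops to a single bond. Those two atom pairs stay connected, so nothing here breaks as drawn.

The ketene is `O=[C:9]=[CH:1]c1cccs1`. Its reacting part is a short chain: an unlabelled terminal oxygen, then C9, then C1, with a double bond on each side of C9. C9 carries nothing beyond that oxygen and C1. C1 carries one hydrogen and a thiophene ring, attached through the ring carbon next to sulfur.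

The aldehyde is `[O:3]=[CH:5]c1cc(F)cc(F)c1`. C5 is its carbonyl carbon, double-bonded to O3, and it carries one hydrogen and a benzene ring. That ring has two fluorines, each meta to the ring carbon bearing C5.

Each partner brings two neighbouring atoms: C1 and C9 from the ketene, C5 and O3 from the aldehyde. One new bond joins carbon to carbon, and the other joins the central ketene carbon to the aldehyde oxygen. Neither molecule has a formal charge, and neither does the product. The thiophene ring and the fluorinated ring are drawn unchanged on both sides.

New in the product is a four-membered ring of C9, C1, C5 and O3. C9 bears the unlabelled oxygen as a ring carbonyl, C1 bears hydrogen and the thiophene ring, C5 bears hydrogen and the fluorinated ring, and O3 links C5 to C9. C1 and C5 are stereocentres, each drawn with a defined configuration.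

Both barriers count from the separated molecules, at B3LYP-D3(BJ)/def2-SVP, with geometries and harmonic frequencies of that level, as ideal gases at 298.15 K and 1 atm each; in this class two molecules meet at the saddle point. From electronic to Gibbs free energy a barrier adds three changes: zero-point energy, thermal enthalpy, and entropy times minus the temperature. A correction of +14.0 kcal/mol leads from 12.5 kcal/mol in electronic energy to 26.5 kcal/mol in free energy. Two molecules become one unit at the saddle point, so free motion turns into vibration: the entropy term alone comes to +13.2 kcal/mol. 380 reactions of the class are counted: their median correction is +14.2 kcal/mol, and four of five run from +13.6 kcal/mol to +15.1 kcal/mol; here it lies inside that range. A margin of 0.9 kcal/mol around the electronic barrier plus 14.2 kcal/mol took in at least four in five of these reactions: keep it for a further reaction. Here: 12.5 kcal/mol plus 14.2 kcal/mol makes 26.7 kcal/mol, against 26.5 kcal/mol computed: 0.2 kcal/mol apart, inside the margin. With the geometries unchanged, a better level, ωB97M-V/def2-TZVP, gives this step an electronic barrier of 21.6 kcal/mol.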